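What can the drawing alone settle? The nitro member reacts as `O=[N+]([O-])/[CH:1]=[CH:9]/[CH:6]=[CH2:2].c1coc(C[CH:3]=[O:5])c1>>O=[N+]([O-])[C@H:1]1[CH:9]=[CH:6][CH2:2][C@H:3](Cc2ccco2)[O:5]1`, and the hydrogen member as `[CH2:2]=[CH:6][CH:9]=[CH2:1].c1coc(C[CH:3]=[O:5])c1>>c1coc(C[C@H:3]2[CH2:2][CH:6]=[CH:9][CH2:1][O:5]2)c1`. The nitro group stands directly on C1, an atom that gains a new bond to O5. In the hydrogen member, a hydrogen takes that place. The furylmethyl group stands on C3 in both members. Two bonds form, C2-C3 and C1-O5, and the product ring holds six atoms.

What might a group on that carbon do? The forecaster reasoned that it would pull electron density out of the whole diene and weaken the donation into the carbonyl. C2 should become electron poor, so the bond to the electrophilic C3 should be disfavoured. The forecaster judged the orientation mismatched, since O5 would attack the carbon bearing the nitro group. Conjugation of the group with the diene should also be partly lost at C1. The forecaster expected the plain diene to have the lower barrier, and it expected a definite gap between the two members.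

Unless something else is named, an energy here is an electronic energy at ωB97M-V/def2-TZVP on geometries from B3LYP-D3(BJ)/def2-SVP in the gas phase and a barrier is counted from the separated molecules. The blind forecast that the hydrogen member would have the lower barrier holds: the barrier in electronic energy above the separated molecules at ωB97M-V/def2-TZVP//B3LYP-D3(BJ)/def2-SVP in the gas phase for the hydrogen member, 24.7 kcal/mol, is lower than that for the nitro member, 27.7 kcal/mol. On the size of the gap, the blind forecast of 3.0 kcal/mol for the gap by which the hydrogen member would lie below the other, both barriers taken in electronic energy above the separated molecules at ωB97M-V/def2-TZVP//B3LYP-D3(BJ)/def2-SVP in the gas phase, came out exactly right, which counts as a hit. From one member to the other, the barrier in electronic energy above the separated molecules at ωB97M-V/def2-TZVP//B3LYP-D3(BJ)/def2-SVP in the gas phase of the nitro member lies 3.0 kcal/mol above that of the hydrogen member.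

What has to be known about the saddle points? Both are exo, with six reacting atoms in the ring. The bond orders are of Wiberg's kind, in the IAO basis and the charges are IAO charges, at B3LYP-D3(BJ)/def2-SVP. The place to look at is the carbon that carries the group, and there the charge on C1 at the transition state of the hydrogen member, -0.12 e, is more negative than that at the transition state of the nitro member, 0.05 e. At the other end of C1-O5, the charge on O5 at the transition state of the hydrogen member, -0.45 e, is more negative than that at the transition state of the nitro member, -0.42 e. And what of C2-C3 and the balance between the two new bonds? The two members are about the same in the mean share of their change in bond order that the two forming bonds have made, the charge on C2, the charge on C3 and the synchronicity, all at the transition state. Where on the path do the saddle points stand? The transition state is central in both members.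

Where does the step end? The reaction energy in electronic energy between the separate, relaxed molecules of the two sides at ωB97M-V/def2-TZVP//B3LYP-D3(BJ)/def2-SVP in the gas phase for the hydrogen member, -29.4 kcal/mol, is higher than that for the nitro member, -33.5 kcal/mol. And how do the two barriers look at the level of the geometries? The barrier in electronic energy above the separated molecules at B3LYP-D3(BJ)/def2-SVP in the gas phase for the nitro member, 23.2 kcal/mol, is higher than that for the hydrogen member, 19.4 kcal/mol.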